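`COC(OC)[C@@:9](C(C)C)([C:2](=[O:8])[O-:5])[N+:3](=O)[O-:4]`

Notes to self on this one. Start with what sits on C9: the carboxylate through C2, the nitro group through N3, an isopropyl group, and a carbon bearing two methoxy groups. That makes four heavy groups on one carbon, and C9 carries no hydrogen. C2 bears O5, the oxygen drawn with the negative charge, and O8, drawn with a double bond.

The reaction as drawn: `COC(OC)[C@@:9](C(C)C)([C:2](=[O:8])[O-:5])[N+:3](=O)[O-:4]>>COC(OC)[C:9](C(C)C)=[N+:3]([O-])[O-:4].[C:2](=[O:8])=[O:5]`.

The step drawn here, read from left to right, is a loss of carbon dioxide from a nitroacetate anion.

Reading across the arrow, C2-C9 breaks and C2 leaves with O5 and O8 as carbon dioxide. The double bond from N3 to the unlabelled nitro oxygen drops to a single bond, and C9-N3 rises to a double bond. O5-C2 rises to a double bond as well. The isopropyl group and the methoxy-bearing carbon stay on C9.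

From these structures, what should the step cost? The forecaster reasoned that the electron pair of the breaking bond would stay on C9. It thought the nitro group would then spread that charge over its two oxygens. The forecaster expected this to make the bond cheap to break. It reasoned that the four heavy groups on C9 would ease the barrier once that carbon went planar, and it thought the products would gain from the same change. The forecaster expected the continuum to favour the compact carboxylate reactant, and it reasoned that this would offset part of the gain. The forecaster concluded that the barrier should sit below that of a simple alkyl carboxylate and that the products should lie below the reactant.

Now for actual energies. Unless something else is named, barriers are counted from the reactant at its lowest located minimum and given in electronic energy, in a conductor-like polarizable continuum model of water, at ωB97M-V/def2-TZVP//B3LYP-D3(BJ)/ma-def2-SVP (with p functions on hydrogen); the geometries were optimised in that medium too.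

How high is the saddle point? The calculation arrives at a barrier of 16.1 kcal/mol above the reactant at its lowest located minimum, in electronic energy at ωB97M-V/def2-TZVP//B3LYP-D3(BJ)/ma-def2-SVP (with p functions on hydrogen) in a conductor-like polarizable continuum model of water. On the climb itself, the blind forecast of 19.0 kcal/mol for the barrier in electronic energy above the reactant at its lowest located minimum at ωB97M-V/def2-TZVP//B3LYP-D3(BJ)/ma-def2-SVP (with p functions on hydrogen) in a conductor-like polarizable continuum model of water was 2.9 kcal/mol too high.

Next, same structures, different methods: keeping the structures of the saddle point and of the minima on both sides as B3LYP-D3(BJ)/ma-def2-SVP (with p functions on hydrogen) gave them, the barrier in electronic energy above the reactant at its lowest located minimum in a conductor-like polarizable continuum model of water is 11.5 kcal/mol at B3LYP-D3(BJ)/ma-def2-SVP (with p functions on hydrogen), 9.6 kcal/mol at B3LYP-D3(BJ)/def2-TZVP, 14.4 kcal/mol at M06-2X/def2-TZVP and 16.1 kcal/mol at ωB97M-V/def2-TZVP.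

Solvent comes last, on unchanged geometries. Going from the gas phase to a conductor-like polarizable continuum model of dichloromethane at B3LYP-D3(BJ)/ma-def2-SVP (with p functions on hydrogen), both on the geometries optimised in a conductor-like polarizable continuum model of water, in electronic energy, raises the barrier, counted from the reactant at its lowest located minimum, by 5.0 kcal/mol. Next to that, going from the gas phase to a conductor-like polarizable continuum model of acetonitrile at B3LYP-D3(BJ)/ma-def2-SVP (with p functions on hydrogen), both on the geometries optimised in a conductor-like polarizable continuum model of water, in electronic energy, raises the barrier, counted from the reactant at its lowest located minimum, by 5.6 kcal/mol. And once more, going from the gas phase to a conductor-like polarizable continuum model of water at B3LYP-D3(BJ)/ma-def2-SVP (with p functions on hydrogen), both on the geometries optimised in a conductor-like polarizable continuum model of water, in electronic energy, raises the barrier, counted from the reactant at its lowest located minimum, by 5.7 kcal/mol.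

Where does the step lead? The path ends at a reaction energy of 4.7 kcal/mol between the minima at the two ends of the path, in electronic energy at ωB97M-V/def2-TZVP//B3LYP-D3(BJ)/ma-def2-SVP (with p functions on hydrogen) in a conductor-like polarizable continuum model of water. The calculation also has a reaction energy of 2.4 kcal/mol between the minima at the two ends of the path, in electronic energy at B3LYP-D3(BJ)/ma-def2-SVP (with p functions on hydrogen) in a conductor-like polarizable continuum model of water. The step closes with a reaction energy of 11.1 kcal/mol between the separate, relaxed molecules of the two sides, in electronic energy at ωB97M-V/def2-TZVP//B3LYP-D3(BJ)/ma-def2-SVP (with p functions on hydrogen) in a conductor-like polarizable continuum model of water. The blind forecast of -8.0 kcal/mol for the reaction energy in electronic energy between the separate, relaxed molecules of the two sides at ωB97M-V/def2-TZVP//B3LYP-D3(BJ)/ma-def2-SVP (with p functions on hydrogen) in a conductor-like polarizable continuum model of water was 19.1 kcal/mol too low.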